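`C[Si](C)(C)[N:6]=[N+:1]=[N-:8].C[C:9](C=O)=[CH2:5]>>C[Si](C)(C)[N:6]1[N:1]=[N:8][C@:9](C)(C=O)[CH2:5]1`

`C[Si](C)(C)[N:6]=[N+:1]=[N-:8].C[C:9](C)=[CH2:5]>>C[Si](C)(C)[N:6]1[N:1]=[N:8][C:9](C)(C)[CH2:5]1`

Taken from left to right as drawn, the one reaction is a 1,3-dipolar cycloaddition of an azide to an alkene and so is the other.

One group is all that separates the two: the formyl member has a formyl group on C9 where the methyl member has a methyl group. On the left-hand side of each reaction stand two molecules: trimethylsilyl azide, with silicon on N6, N1 in the middle of the nitrogen chain and N8 at its end, and an alkene whose methylene end is C5 and whose other double-bond carbon is C9. That alkene carries the formyl group in the formyl member and a second methyl group in the methyl member. On the right-hand side stands one molecule, a ring of five atoms: N6, N1, N8, C9 and C5. Two bonds are new, N6-C5 and N8-C9. C5-C9 drops to a single bond and N6-N1 drops to a single bond; the formal charges on N1 and N8 are gone. In the formyl member, C9 on the right-hand side is a stereocentre, drawn as one mirror form. The changed group sits directly on C9, one of the atoms whose bonds change, on both sides: on a double-bond carbon on the left, and on the right on a ring carbon bonded to N8. The formyl oxygen sits one atom away from C9.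

Neither the kind of energy nor the medium changes: each number is an electronic reaction energy in the gas phase; reactants and products keep the structures optimised at B3LYP-D3(BJ)/def2-SVP, at whichever level their energy is computed; one definition serves both members: right-hand side less left-hand side, taken between the separate, relaxed molecules of the two sides; a difference of 1.0 kcal/mol or less is too close to call; above that, the lower reaction energy is the more negative or less positive one.

At B3LYP-D3(BJ)/def2-SVP, -17.2 kcal/mol is computed as the reaction energy of the formyl member, -20.9 kcal/mol as that of the methyl member; the methyl member's reaction energy is the lower of the two, by 3.7 kcal/mol.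

At B3LYP-D3(BJ)/def2-TZVP the reaction energy of the formyl member is -10.4 kcal/mol and that of the methyl member -14.4 kcal/mol; the difference comes to 4.0 kcal/mol, and the lower value belongs to the methyl member.

Subtracting the formyl member's reaction energy from the methyl member's gives the energy of a formal exchange: the methyl member's reaction forwards, the formyl member's backwards.

As the level changes, the formyl member's reaction energy shifts by +6.8 kcal/mol, the methyl member's by +6.5 kcal/mol; with its sign, the difference is -3.7 kcal/mol before and -4.0 kcal/mol after the change, 0.3 kcal/mol apart.

Within the class (490 counted pairs from 505 reactions), by size, reaction energies shift by 6.8 kcal/mol in the median and differences change by 0.4 kcal/mol; eight in ten differences change by no more than 0.9 kcal/mol; a lower member is named at B3LYP-D3(BJ)/def2-SVP in 350 pairs; at B3LYP-D3(BJ)/def2-TZVP that member stays lower in 299, gives way in 1, and the call is too close in 50; that count includes this pair.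

Given a further pair from this class, the difference at B3LYP-D3(BJ)/def2-TZVP can be put equal to the one at B3LYP-D3(BJ)/def2-SVP, a rule that is off by 0.9 kcal/mol or less eight times out of ten; the ranking is kept in 299 of 350 ranked pairs; the 0.4 kcal/mol of a difference compares with 6.8 kcal/mol for a reaction energy on its own: at least double; the accuracy of either level is not what these counts test.

Held against that rule, this pair's difference changes by 0.3 kcal/mol, within the rule's 0.9 kcal/mol; at B3LYP-D3(BJ)/def2-SVP as at B3LYP-D3(BJ)/def2-TZVP, the lower reaction energy belongs to the methyl member.

How often such an estimate holds was counted on some computed cases of the class; for further cases it may hold less often.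

With the geometries unchanged, a better level, ωB97M-V/def2-TZVP, gives reaction energies of -20.4 kcal/mol for the formyl member and -24.2 kcal/mol for the methyl member.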